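How high is the barrier in this step, and what does its transition state look like?

Let us begin with what the forecaster could see, and what it could not. It could see the drawn structures and the bonds that change, and it could see no number from the calculation. So we read the same drawing first. The step as drawn is `CC(=O)[CH:4]=[N+:9]=[N-:1].CC(C)C[C:2]#[CH:6]>>CC(=O)[C@@H:4]1[N:9]=[N:1][CH:6]=[C:2]1CC(C)C`. As drawn, from left to right, this step is a 1,3-dipolar cycloaddition of a diazo compound to an alkyne. Partner A is `CC(=O)[CH:4]=[N+:9]=[N-:1]`, which bears N1, C4 and N9, and partner B is `[CH:6]#[C:2]CC(C)C`, which bears C2 and C6.

In partner A, C4 carries an acetyl group and one hydrogen. It is doubly bonded to N9, and N9 is doubly bonded to the end nitrogen N1. In partner B, C2 carries an isobutyl group and is triply bonded to C6, which carries the terminal hydrogen. Two bonds form, C4-C2 and N1-C6. In the product, C4-N9 drops to a single bond and C2-C6 is a double bond. The product ring has five atoms.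

For the barrier, the forecaster reasoned that the acetyl group on C4 would pull electron density out of the dipole. It reasoned that this would leave the diazo carbon less nucleophilic. It expected the isobutyl group on C2 to be only a weak donor. It concluded that neither partner would be strongly activated. The electronic match should then be modest, and the barrier should lie somewhat above those of cycloadditions with a strongly accepting alkyne.

For the lengths, the forecaster reasoned that the carbon end of the dipole would carry most of the reactive orbital density. It expected C4-C2 to be the stronger contact and the shorter of the two forming bonds. It expected N1-C6 to stay clearly longer, since the terminal nitrogen should be the weaker partner.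

For the look of the transition state, the forecaster judged that both distances would still exceed those of final bonds. It pictured the alkyne as only modestly bent and the dipole as nearly linear. It concluded that the transition state would be central, balanced between the two ends of the path.

Now to the calculation, and to the height of the climb. Unless the sentence names something else, read every energy as electronic energy at ωB97M-V/def2-TZVP on geometries from B3LYP-D3(BJ)/def2-SVP in the gas phase and every barrier as measured from the separated molecules. The optimised structures themselves carry a barrier that comes to 14.1 kcal/mol above the separated molecules, in electronic energy at B3LYP-D3(BJ)/def2-SVP in the gas phase. The figure this question turns on is a barrier that comes to 18.7 kcal/mol above the separated molecules, in electronic energy at ωB97M-V/def2-TZVP//B3LYP-D3(BJ)/def2-SVP in the gas phase. The blind forecast of 21.0 kcal/mol for the barrier in electronic energy above the separated molecules at ωB97M-V/def2-TZVP//B3LYP-D3(BJ)/def2-SVP in the gas phase was 2.3 kcal/mol too high. The whole step, from start to finish, comes with a -49.6 kcal/mol reaction energy between the separate, relaxed molecules of the two sides, in electronic energy at ωB97M-V/def2-TZVP//B3LYP-D3(BJ)/def2-SVP in the gas phase.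

What does it cost to bring each partner into its transition-state shape? The electronic distortion energy of partner A at B3LYP-D3(BJ)/def2-SVP in the gas phase, 22.4 kcal/mol, is larger than that of partner B, 11.4 kcal/mol. Once distorted, the partners meet with an electronic interaction energy of -19.7 kcal/mol between the two distorted partners at the transition state at B3LYP-D3(BJ)/def2-SVP in the gas phase. The 22.4 kcal/mol of electronic energy to distort partner A, the 11.4 kcal/mol of electronic energy to distort partner B and the electronic interaction energy of -19.7 kcal/mol between them add up to the barrier of 14.1 kcal/mol in electronic energy above the separated molecules at B3LYP-D3(BJ)/def2-SVP in the gas phase.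

And the orbitals? Partner A has the HOMO of partner A at -6.9 eV at B3LYP-D3(BJ)/def2-SVP and the LUMO of partner A at -2.2 eV at B3LYP-D3(BJ)/def2-SVP. Partner B has the HOMO of partner B at -7.3 eV at B3LYP-D3(BJ)/def2-SVP and the LUMO of partner B at 1.0 eV at B3LYP-D3(BJ)/def2-SVP. Between the partners, the gap from the HOMO of partner A to the LUMO of partner B at B3LYP-D3(BJ)/def2-SVP, 7.9 eV, is larger than the gap from the HOMO of partner B to the LUMO of partner A at B3LYP-D3(BJ)/def2-SVP, 5.1 eV.

What of the geometry at the saddle point? The reacting atoms there form a ring of five atoms, and the arrangement is s-trans: the carbonyl group on C4 has its oxygen on the side of its bond to C4 away from the double bond C4-N9. The path has a single stage. The optimised structure has C4-C2 measuring 2.28 Å at the transition state. The forecast of 2.25 Å for C4-C2 was 0.03 Å too short, which counts as a hit. The other forming bond has N1-C6 measuring 2.17 Å. The forecast of 2.55 Å for N1-C6 was 0.38 Å too long. In the ring of the product, the same two bonds come out with C4-C2 measuring 1.50 Å at the product end of the path and N1-C6 measuring 1.42 Å.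

How far have the bonds come by then? Bond orders are Wiberg bond orders in the IAO basis and charges are IAO charges, at B3LYP-D3(BJ)/def2-SVP. The bonds already in place show a bond order of 1.25 for C4-N9 at the transition state, a bond order of 2.50 for C2-C6 and a bond order of 2.27 for N9-N1. For the two forming bonds, the bond order of C4-C2 at the transition state, 0.29, and that of N1-C6, 0.33, are about the same. Partner A has given up 0.03 e of charge at the transition state, and partner B has taken up 0.03 e of charge at the transition state. C4-C2 and N1-C6 are about equally far along at the transition state. On average the two forming bonds stand at 29% of their change in bond order at the transition state. The blind forecast that the transition state would be central does not hold: this is an early transition state.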